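The alkene in `COC(=O)C[C:3]#[N+:8][S-:6].N#CC[CH:2]=[CH2:1]>>COC(=O)C[C:3]1=[N:8][S:6][C@@H:2](CC#N)[CH2:1]1` has an unsubstituted methylene end at C1 and a cyanomethyl group on C2, while C3 of the other partner carries the methylene group that bears the ester. The chain of C3, N8 and S6 has a formal positive charge on N8 and a formal negative charge on S6. Two bonds form as drawn, C3-C1 and S6-C2, and C1-C2 drops to a single bond while C3-N8 drops from a triple to a double bond. The product `COC(=O)CC1=NS[C@@H](CC#N)C1` holds a five-membered ring. The second member, `COC(=O)C[C:3]#[N+:8][S-:6].C[CH:2]=[CH2:1]>>COC(=O)C[C:3]1=[N:8][S:6][C@H:2](C)[CH2:1]1`, carries a methyl group on C2 in place of the cyanomethyl group, and everything else stays as drawn. The change sits directly on C2, an atom that gains a bond, and one atom away from C1, which gains a bond as well.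

How far does this one change move the barrier? At the transition state, what happens at S6-C2, the forming bond on the substituted carbon, and what happens at C3-C1, one atom further off? Does the energy of the whole step differ as well?

For all that follows, barriers are counted from the separated molecules; unless something else is named they are given in electronic energy, in the gas phase, at ωB97M-V/def2-TZVP//B3LYP-D3(BJ)/def2-SVP. In the calculation, from the methyl member to the cyanomethyl member the barrier in electronic energy above the separated molecules at ωB97M-V/def2-TZVP//B3LYP-D3(BJ)/def2-SVP in the gas phase goes down by 4.7 kcal/mol, from 9.2 kcal/mol to 4.5 kcal/mol. A second pair of barriers comes from the method used for the geometries: the barrier in electronic energy above the separated molecules at B3LYP-D3(BJ)/def2-SVP in the gas phase for the methyl member, 4.7 kcal/mol, is higher than that for the cyanomethyl member, -1.6 kcal/mol.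

The two transition states are next. For the bonds, bond orders are Wiberg bond orders in the IAO basis, at B3LYP-D3(BJ)/def2-SVP. Along each path, the transition state is early in both members. The optimised structures show 2.21 Å for C3-C1 and 2.80 Å for S6-C2 at the transition state of the cyanomethyl member, and 2.22 Å for C3-C1 and 2.86 Å for S6-C2 at the transition state of the methyl member.

S6-C2 stands on the carbon that carries the varied group. Side by side, S6-C2 at the transition state of the methyl member, 2.86 Å, is longer than that bond at the transition state of the cyanomethyl member, 2.80 Å. The bond at the methylene end and the overall progress of the two forming bonds come next: the two members are about the same in the C3-C1 distance, the mean share of their change in bond order that the two forming bonds have made and the synchronicity, all at the transition state. The end of the step gives a further comparison: the reaction energy in electronic energy between the separate, relaxed molecules of the two sides at ωB97M-V/def2-TZVP//B3LYP-D3(BJ)/def2-SVP in the gas phase for the methyl member, -55.9 kcal/mol, and that for the cyanomethyl member, -56.6 kcal/mol, are about the same.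

Does the S6-C2 distance go along with the barrier here?

In this pair the lower barrier in electronic energy above the separated molecules at ωB97M-V/def2-TZVP//B3LYP-D3(BJ)/def2-SVP in the gas phase goes with the shorter S6-C2 distance at the transition state.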